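The question is which bonds change in the step `[H]/N=[CH:7]/[C:9](N)=[N:8]/[H]>>N=[C:7]=[C:9](N)[NH2:8]`, between which atoms, and what each reacting atom bears on either side of it.

The N8-H7 bond has to be made and the C7-H7 bond has to be broken, and C9-N8 drops to a single bond. What is called its class here: steps of two public data sets, computed anew, whose bonds form, break and change in order between the same elements and in the same pattern as this one's.

The reactant is an open chain with no ring in it: two carbons joined by a single bond as drawn, each of them carrying a carbon-nitrogen double bond. C7 is the end that bears H7, its one hydrogen. Its double bond runs to a nitrogen with a hydrogen of its own, and that double bond stands as drawn on both sides of the step. C9 bears an amino group and the double bond to N8, and N8 bears one hydrogen. Neither carbon carries a carbon group beyond its partner, and no atom as drawn has a formal charge on either side.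

H7 is the atom that changes its place: it leaves C7 and ends on N8, and C9 stands between the atom that gives it up and the atom that takes it. The heavy atoms stay linked to the same neighbours throughout, and the chain stays open. What is new in the product `N=[C:7]=[C:9](N)[NH2:8]` is a double bond between the two carbons. C7 now stands between two double bonds and has lost its hydrogen, C9 bears two amino groups, and N8 is one of these, with the former H7 as one of its two hydrogens.

Counted from the minimum at the reactant end of the path: electronic energies, gas phase, geometries from B3LYP-D3(BJ)/def2-SVP throughout. This step's barrier reads 58.4 kcal/mol at M06-2X/def2-TZVP and 57.5 kcal/mol at ωB97M-V/def2-TZVP, a move by -0.9 kcal/mol. Its class, 90 steps computed alike, has a median of -0.9 kcal/mol for that change, with eight of ten from -1.3 kcal/mol to -0.3 kcal/mol: this step lies inside that span. What to allow for on a next step of this class computed alike: 0.6 kcal/mol around the barrier at M06-2X/def2-TZVP with the class's median added, as in eight of ten or more of these steps. For this step too the sum came within the allowance: 57.5 kcal/mol, 0.0 kcal/mol from its barrier at ωB97M-V/def2-TZVP; without the median added the miss is 0.9 kcal/mol; this step is itself among the 90 steps counted.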